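Exam question: follow the step `C1COC([C@@H:4]2[N:7]=[CH:1][CH2:8]2)O1>>C1COC(/[CH:4]=[N:7]\[CH:1]=[CH2:8])O1` along its path from the reactant end to the product end.

The bond to be broken is C8-C4, and it is the only bond that the drawing removes; on the right-hand side no pair of atoms is bonded that was unbonded on the left. C8-C1 rises to a double bond and N7-C4 rises to a double bond, and C1-N7 drops to a single bond. The left-hand structure holds a four-membered ring with one nitrogen and three carbons, and a five-membered ring with two oxygens. The nitrogen-containing ring consists of C4, N7, C1 and C8, with the double bond between N7 and C1. The ring with the two oxygens is attached to C4 and is the same on both sides. In the right-hand structure the nitrogen stands in no ring: the four atoms form an open chain running C4, N7, C1, C8, with a double bond at each end of that chain. C8 carries two hydrogens on both sides, C1 and C4 one each, so no hydrogen changes its atom. As drawn, from left to right, this step is a four-electron ring opening of a 1-azetine.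

Two conventions are needed before any energy. The level is B3LYP-D3(BJ)/def2-SVP in the gas phase and the energies are given in electronic energy, unless something else is named; a barrier is counted from the minimum at the reactant end of the path. In what comes, by bond order is meant the Wiberg bond order in the IAO basis, by charge the IAO charge.

The bond to look at along the path is C8-C4, the one that breaks. 23% into the stretch of the path in which the bonds change, the electronic energy at B3LYP-D3(BJ)/def2-SVP in the gas phase stands at 26.0 kcal/mol above the minimum at the reactant end of the path; C8-C4 is 1.92 Å long (bond order 0.81).

Where does the transition state lie? The transition state lies at 47% of the stretch of the path in which the bonds change, and judged by how far the bond changes have come, the transition state is central.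

How high is the barrier? The calculation gives a 34.1 kcal/mol barrier in electronic energy above the minimum at the reactant end of the path at B3LYP-D3(BJ)/def2-SVP in the gas phase. Beside it stands a 37.0 kcal/mol barrier in electronic energy above the minimum at the reactant end of the path at ωB97M-V/def2-TZVP//B3LYP-D3(BJ)/def2-SVP in the gas phase.

At what place in the stretch is C8-C4 through the middle of its change? C8-C4 reaches half of its change at 49% of the stretch of the path in which the bonds change.

In how many stages do the bonds change? Along the path the bonds change in one stage.

Beyond the transition state, C8 and C4 are again the atoms to look at. 77% into the stretch of the path in which the bonds change, the electronic energy at B3LYP-D3(BJ)/def2-SVP in the gas phase stands at 23.4 kcal/mol above the minimum at the reactant end of the path; C8-C4 is 2.37 Å long (bond order 0.22). The point at 77% of that stretch is not the path's end: its energy stands 29.0 kcal/mol above the minimum at the product end of the path. The calculation puts the two ends at a reaction energy of -5.6 kcal/mol in electronic energy between the minima at the two ends of the path at B3LYP-D3(BJ)/def2-SVP in the gas phase.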